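`N#Cc1cccc(-c2ccc([C:7]3=[CH:3][C:6](=[O:9])[C:5](=[O:4])[O:2]3)cc2)c1`

Start with the ring atoms and what hangs on them. C7 carries the aryl group: a benzene ring, linked para to a second benzene ring that has the cyano group meta to that link. The cyano group stands on the outer benzene ring. C3 is the one ring carbon with a hydrogen, and the ring's carbon-carbon double bond joins it to C7. Next to C3 stands C6, a ketone carbonyl with O9, and next to C6 stands C5, a second carbonyl with O4, so the ring holds two adjacent carbonyl groups. O2 closes the ring between C5 and C7. C5, O4 and O2 are an ester group inside the ring. The ring has five members.

The reaction as drawn: `N#Cc1cccc(-c2ccc([C:7]3=[CH:3][C:6](=[O:9])[C:5](=[O:4])[O:2]3)cc2)c1>>N#Cc1cccc(-c2ccc([C:7]([CH:3]=[C:6]=[O:9])=[O:2])cc2)c1.[C-:5]#[O+:4]`.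

Compare the two sides atom by atom. On the right, C5 and O4 stand alone as carbon monoxide. C5 has lost both of its ring neighbours, so O2-C5 breaks and C5-C6 breaks in the same step. No new bond forms between atoms that were apart; everything else is a change of order among the atoms that stay. The ring is gone and a chain remains: aryl group, C7, C3, C6, O9. O2 now sits on C7 as a ketone oxygen, so O2-C7 rises to a double bond. C3-C7 drops to a single bond. C6-C3 rises to a double bond, and C6 ends up doubly bonded to both C3 and O9, as the middle carbon of a ketene. C3 keeps its hydrogen. C5-O4 ends as the triple bond of carbon monoxide. What does it cost to reach the saddle point of this ring opening?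

No structure was relaxed in a solvent: each number there rests on single points at the gas-phase geometries and is set against the gas phase; energies are electronic, at B3LYP-D3(BJ)/def2-SVP, the barrier counted from the minimum at the reactant end of the path; 0.5 kcal/mol or less counts as about the same.

The calculation gives this ring opening a barrier of 28.3 kcal/mol in the gas phase.

For acetonitrile, the conductor-like model raises the barrier by 3.7 kcal/mol; SMD raises it by 4.9 kcal/mol.

For toluene, the conductor-like model raises the barrier by 2.0 kcal/mol; SMD raises it by 3.1 kcal/mol.

Acetonitrile leaves the barrier 1.7 kcal/mol above where toluene leaves it, both in the conductor-like model.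

The charges are IAO charges.

As drawn, the labelled atoms are the ring atoms C7, C3, C6, C5 and O2 plus the carbonyl oxygens O4 and O9; O2-C5 and C5-C6 break, O2-C7 and C6-C3 rise to double bonds, C3-C7 drops to a single bond, C5-O4 ends as the triple bond of carbon monoxide, and C6-O9 is drawn double on both sides.

Signs aside, the labelled atoms bear about as much charge at the transition state as at the reactant end of the path.

Take 100 steps computed alike whose labelled atoms bear about as much charge, signs aside, at the transition state: acetonitrile in the conductor-like model lowers the barrier in 46 of them, leaves it about the same in 36 and raises it in 18; this step is among the 18 with the higher barrier; in SMD acetonitrile raises this step's barrier.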